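Where between reactant and product does this open chain meet its saddle point? The step as drawn is `C[C:9]#[N+:4][N-:7]/[CH:6]=[N:5]/c1ccccc1>>C[c:9]1[n:4][n:7][cH:6][n:5]1-c1ccccc1`.

As drawn, from left to right, this step is a ring closure of an N-imidoyl nitrile imine to a 4H-1,2,4-triazole.

Reading along the chain, C9 carries a methyl group and is triple-bonded to N4. N4 bears a formal positive charge and is joined to N7, which bears a formal negative charge. N7 is joined to C6, a carbon with one hydrogen, and C6 is double-bonded to N5, which carries the phenyl group. In the product, C9, N4, N7, C6 and N5 make up a five-membered ring, so the two ends of the chain have met: C9-N5 forms. The drawing shows no bond breaking. Written with localised bonds, the ring has N7-C6 as a double bond, C6-N5 as a single bond and C9-N4 as a double bond.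

Several questions are open at this point. How close are the two chain ends at the saddle point? How much of the new bond exists there, and what has happened meanwhile to the bonds along the chain? Does either end of the new bond change its charge on the way?

The distance comes first. The optimised structures have C9-N5 measuring 2.46 Å at the transition state and C9-N5 measuring 1.38 Å at the product end of the path. For the bonding picture, bond orders are Wiberg bond orders in the IAO basis and charges are IAO charges, at B3LYP-D3(BJ)/def2-SVP. In the calculation, C9-N5 has made 11% of its change in bond order at the transition state, with a C9-N5 bond order of 0.18. Along the chain, the same structure shows an N7-C6 bond order of 1.26, a C9-N4 bond order of 2.29 and a C6-N5 bond order of 1.63.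

Now the charges at the two chain ends. The carbon end appears as C9 with a charge of 0.10 e at the reactant end of the path and C9 with a charge of 0.17 e at the transition state. The nitrogen end appears as N5 with a charge of -0.36 e at the reactant end of the path and N5 with a charge of -0.35 e at the transition state.

That leaves the opening question and the shape of the path. The transition state is early, and the path has a single stage.

How high is the climb to this point, and where does the step end? Barriers are counted from the minimum at the reactant end of the path; unless something else is named they are given in electronic energy, in the gas phase, at ωB97M-V/def2-TZVP//B3LYP-D3(BJ)/def2-SVP. The climb comes out as a barrier of 4.5 kcal/mol in electronic energy above the minimum at the reactant end of the path at ωB97M-V/def2-TZVP//B3LYP-D3(BJ)/def2-SVP in the gas phase. The step ends with a reaction energy of -57.3 kcal/mol in electronic energy between the minima at the two ends of the path at ωB97M-V/def2-TZVP//B3LYP-D3(BJ)/def2-SVP in the gas phase.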